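Read from the drawn reaction `Cl[C:9]#[N+:2][N-:4]c1ccccc1.CCOC[C:3]#[CH:1]>>CCOC[c:3]1[n:4](-c2ccccc2)[n:2][c:9](Cl)[cH:1]1`, a chlorine atom sits on C9 and a phenyl group on N4, while N2, between them, carries no substituent. In this reactant C9 is joined to N2 by a triple bond and N2 to N4 by a single bond, with a formal positive charge on N2 and a formal negative charge on N4. The other reactant is an ether: oxygen bears an ethyl group on one side and a methylene group on the other, and that methylene group is attached to C3. A triple bond joins C3 to C1, and C1 ends the chain with one hydrogen. In the reaction, the three-atom chain of C9, N2 and N4 adds across this triple bond with both of its ends: C9-C1 forms at one end, and N4-C3 forms at the other. No bond breaks as drawn. The triple bonds C1-C3 and C9-N2 each become bonds of a ring, and the formal charges are gone. The product has a new ring of five atoms, three of carbon and two of nitrogen. In this ring C3, with the ether side chain, now stands next to the phenyl-bearing N4, and the chlorine-bearing C9 has C1, with its hydrogen, as a neighbour. A card (a summary in numbers, counted over reactions of one class) of this reaction's class rests on 30 reactions that we have computed ourselves; each is, as drawn, a 1,3-dipolar cycloaddition of a nitrile imine to an alkyne; without exception they pair a nitrile imine with a terminal alkyne; of each the card counts the path that bonds the substituted carbon of the alkyne to the nitrogen end of the dipole. All energies here are electronic, at ωB97M-V/def2-TZVP//B3LYP-D3(BJ)/def2-SVP in the gas phase, and a barrier is measured from the separated molecules. The barriers on the card centre on a median of 6.0 kcal/mol and, for eight of ten, stay between 1.4 kcal/mol and 8.8 kcal/mol. Tried on its own members, each left out in turn, the median of the others misses the calculated barrier by 2.5 kcal/mol on the mean; 47% of these estimates lie within two kcal/mol. For this reaction, left out of the count, the card says 6.0 kcal/mol. This reaction's own calculation finds a barrier of 4.3 kcal/mol. This barrier lies inside the span in which eight of ten of the card's barriers lie. Estimate and calculation lie 1.7 kcal/mol apart, the estimate too high; on the mean the card errs by 2.5 kcal/mol, so this miss is the smaller. At the saddle point, C9-C1 spans 2.24 Å to 2.35 Å over the card's middle eight tenths, is estimated at 2.29 Å and calculated at 2.34 Å; N4-C3 spans 2.45 Å to 2.70 Å over the card's middle eight tenths, is estimated at 2.61 Å and calculated at 2.63 Å.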